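In `Fc1cc(F)cc([C:6]2=[CH:8][CH:1]=[CH:4][CH2:2][S:5]2)c1>>Fc1cc(F)cc([C:6](/[CH:8]=[CH:1]\[CH:4]=[CH2:2])=[S:5])c1`, C6 carries a phenyl group with fluorine on both meta positions, and S5 is bonded to C6 and to C2. C2 is a methylene carbon with two hydrogens, and its other ring neighbour is C4.

The step drawn here, read from left to right, is a six-electron ring opening of a 2H-thiopyran, in which the bond from sulfur to the saturated ring carbon breaks, to an open-chain thiocarbonyl compound with a cis middle double bond.

What does the ring of the reactant contain? It has six atoms: S5, C6, C8, C1, C4 and C2, in that order round the ring. Its two double bonds lie between C6 and C8 and between C1 and C4, and C8, C1 and C4 each bear one hydrogen.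

Which bonds change? S5-C2 breaks. S5-C6 rises to a double bond, C2-C4 rises to a double bond and C1-C8 rises to a double bond. C8-C6 drops to a single bond, and C4-C1 drops to a single bond.

What stands at the two ends of the new open chain? At one end, S5 is bonded to C6 alone; at the other, C2 is a methylene end.

Both barriers are electronic energies in the gas phase, counted from the reactant at its lowest located minimum, on geometries from B3LYP-D3(BJ)/def2-SVP. At B3LYP-D3(BJ)/def2-SVP this step's barrier is 27.4 kcal/mol, at ωB97M-V/def2-TZVP 34.6 kcal/mol: a move by +7.2 kcal/mol. Among the 290 steps of its class computed alike the median move is +8.0 kcal/mol; between +7.2 kcal/mol and +8.5 kcal/mol lie eight of ten: this step lies at the lower edge of that span. The ωB97M-V/def2-TZVP barrier of a next step computed alike is estimated from its B3LYP-D3(BJ)/def2-SVP barrier by adding the class's median, and 0.8 kcal/mol is the allowance: no fewer than eight of ten counted steps lay within the allowance. Left as it stands, this step's 27.4 kcal/mol at B3LYP-D3(BJ)/def2-SVP lies 7.2 kcal/mol from its barrier at ωB97M-V/def2-TZVP; with the median added the sum reads 35.4 kcal/mol and misses by 0.8 kcal/mol: within the allowance. This step is one of the 290 steps counted.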